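Both molecules, `O=[C:7]1[O:6][CH2:1][C@H:4]1c1ccccn1` and `CCC[C@H:4]1[CH2:1][O:6][C:7]1=O`, are lactones built on a ring of four atoms. In each, C7 is the carbonyl carbon, O6 is the ring oxygen, C1 is a methylene end bonded to O6, and C4 carries one hydrogen and the group that varies. The two members differ in that group alone. In the 2-pyridyl member, the atom joined to C4 is a ring carbon next to the ring nitrogen. In the propyl member, it is the methylene end of a chain of three carbons.

The step is `O=[C:7]1[O:6][CH2:1][C@H:4]1c1ccccn1>>O=[C:7]=[O:6].c1ccc([CH:4]=[CH2:1])nc1` in the 2-pyridyl case, and the propyl case runs the same way. Two bonds break, C4-C7 and C1-O6. C4-C1 rises to a double bond, and O6-C7 rises to a double bond in carbon dioxide. The varied group therefore sits directly on a reacting atom, one that loses a bond to C7 and gains double-bond character toward C1.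

From the structures the forecaster reasoned that negative charge would build up at C4 during ring opening. It reasoned that a 2-pyridyl ring would accept that charge and would conjugate with the forming C4-C1 double bond. The forecaster expected a propyl chain to offer neither of these aids. The forecaster therefore expected the 2-pyridyl member to have the lower barrier, and it guessed a figure for the gap between the two.

Energies are given in electronic energy at ωB97M-V/def2-TZVP//B3LYP-D3(BJ)/def2-SVP in the gas phase, unless something else is named, and a barrier is counted from the reactant at its lowest located minimum. On the order of the two members, the blind forecast that the 2-pyridyl member would have the lower barrier holds: the barrier in electronic energy above the reactant at its lowest located minimum at ωB97M-V/def2-TZVP//B3LYP-D3(BJ)/def2-SVP in the gas phase for the propyl member, 44.6 kcal/mol, is higher than that for the 2-pyridyl member, 41.2 kcal/mol. The blind forecast of 6.0 kcal/mol for the gap by which the 2-pyridyl member would lie below the other, both barriers taken in electronic energy above the reactant at its lowest located minimum at ωB97M-V/def2-TZVP//B3LYP-D3(BJ)/def2-SVP in the gas phase, came out 2.6 kcal/mol too large. For the pair as computed, the barrier in electronic energy above the reactant at its lowest located minimum at ωB97M-V/def2-TZVP//B3LYP-D3(BJ)/def2-SVP in the gas phase of the propyl member lies 3.4 kcal/mol above that of the 2-pyridyl member.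

Now the transition states of the two members, one bond at a time. The group stands on C4. The bond to ask about next is C4-C7, which joins C4 to the carbonyl carbon. In the optimised structures, C4-C7 at the transition state of the 2-pyridyl member, 1.89 Å, is longer than that bond at the transition state of the propyl member, 1.82 Å. Where progress along a bond is quoted, the bond orders are of Wiberg's kind, in the IAO basis, at B3LYP-D3(BJ)/def2-SVP. For this bond, the share of its change in bond order that C4-C7 has made at the transition state of the 2-pyridyl member, 52%, is larger than that at the transition state of the propyl member, 45%.

Then comes C1-O6, where C1 is the ring neighbour of C4. On its distance, C1-O6 at the transition state of the 2-pyridyl member, 2.01 Å, is shorter than that bond at the transition state of the propyl member, 2.09 Å. As for its progress, the share of its change in bond order that C1-O6 has made at the transition state of the 2-pyridyl member, 66%, is smaller than that at the transition state of the propyl member, 73%. Within the propyl member, at the transition state of the propyl member, C4-C7 is less advanced than C1-O6. Along the path as a whole, the transition state is central in both members.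

Where the step ends, the reaction energy in electronic energy between the separate, relaxed molecules of the two sides at ωB97M-V/def2-TZVP//B3LYP-D3(BJ)/def2-SVP in the gas phase for the 2-pyridyl member, -11.4 kcal/mol, is lower than that for the propyl member, -9.5 kcal/mol. In the calculation used for the geometries, the barrier in electronic energy above the reactant at its lowest located minimum at B3LYP-D3(BJ)/def2-SVP in the gas phase for the propyl member, 40.7 kcal/mol, is higher than that for the 2-pyridyl member, 36.6 kcal/mol.

Does the barrier go along with the C1-O6 distance at the transition state in this pair?

In this pair the lower barrier in electronic energy above the reactant at its lowest located minimum at ωB97M-V/def2-TZVP//B3LYP-D3(BJ)/def2-SVP in the gas phase goes with the shorter C1-O6 distance at the transition state.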